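`O=[N+]([O-])c1ccc([C:3]([CH:7]=[CH2:4])=[N+:2]=[N-:6])cc1`

On the reactant side, the diazo carbon C3 carries a para-nitrophenyl group and a vinyl group, whose inner carbon is C7 and whose methylene end is C4; the diazo unit runs from C3 through N2 to the terminal nitrogen N6, with a formal positive charge on N2 and a formal negative charge on N6. The reaction as drawn is `O=[N+]([O-])c1ccc([C:3]([CH:7]=[CH2:4])=[N+:2]=[N-:6])cc1>>O=[N+]([O-])c1ccc([C:3]2=[CH:7][CH2:4][N:6]=[N:2]2)cc1`. The step drawn here, read from left to right, is a 1,5-electrocyclisation of a vinyldiazo compound to a 3H-pyrazole. In the reactant, the five atoms C4, C7, C3, N2 and N6 form an open chain, with the methylene end C4 and the terminal nitrogen N6 at its two ends. The product is a five-membered ring made of these same atoms, with the para-nitrophenyl group on the ring carbon C3. The one new bond is C4-N6, which joins the two ends of the chain and closes the ring. No bond between two heavy atoms is lost outright in the drawing. C3-C7 rises to a double bond, and C4-C7 and N2-C3 each drop to a single bond. The vinyl group and the diazo unit are both gone from the product, where C4 is a saturated ring carbon bearing two hydrogens. The ring of the product bears no formal charge. Energies, geometries and harmonic frequencies alike come from B3LYP-D3(BJ)/def2-SVP, gas phase; throughout this class one molecule becomes another; the two reaction energies told here are taken between the reactant and the product, each at its lowest located minimum, as the product side's energy less the reactant side's; each species counts as an ideal gas at 1 atm, 298.15 K. This step's reaction energy is -7.5 kcal/mol in electronic energy and -4.8 kcal/mol in free energy: a correction of +2.7 kcal/mol. This correction is made of +0.4 kcal/mol in zero-point energy and thermal enthalpy and +2.3 kcal/mol in the entropy term. Across all classes, over 14,077 computed steps in which one molecule becomes another (none larger than 26 non-hydrogen atoms), the corrections have their median at 0.0 kcal/mol; -1.7 kcal/mol to +2.8 kcal/mol holds four in five; for any such step of a class not counted here the electronic reaction energy stands as the estimate; margin 2.8 kcal/mol. In this one class 97 steps are counted: median correction +1.8 kcal/mol, four fifths of them between +1.0 kcal/mol and +2.4 kcal/mol; this step's own correction lies over that range. The reaction energy in free energy of a further step of this class is estimated by its electronic reaction energy plus 1.8 kcal/mol, the margin being 0.8 kcal/mol (how far that range reaches from its median); such a margin covers the correction alone and says nothing of how accurate either reaction energy is. Here the rule by the count of molecules leaves -7.5 kcal/mol as it stands, and the calculation gives -4.8 kcal/mol: a gap of 2.7 kcal/mol, inside that rule's margin of 2.8 kcal/mol. The class's rule, worked likewise: -7.5 kcal/mol plus 1.8 kcal/mol gives -5.7 kcal/mol, 0.9 kcal/mol from the computed -4.8 kcal/mol, outside the class's margin of 0.8 kcal/mol; of the two the class's rule lands nearer. With the geometries unchanged, a better level, ωB97M-V/def2-TZVP, gives this step an electronic reaction energy of -14.5 kcal/mol.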